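In `N#Cc1cccc(/[C:8]([CH3:9])=[CH:7]/[CH:6]=[O:5])c1>>N#Cc1cccc([C:8](=[CH2:9])/[CH:7]=[CH:6]\[OH:5])c1` we have to make H9-O5 and break H9-C9. Let us read the rest off the board. H9 starts on C9, the methyl carbon, and C9 is attached to C8, which also carries the aryl ring with its cyano group. From C8 the chain runs through C7 and C6 to O5, the carbonyl oxygen of the aldehyde. H9 ends on that oxygen, at the other end of the chain, as a hydroxyl hydrogen. As drawn, from left to right, this step is a [1,5] sigmatropic shift of hydrogen from a methyl group, cis to the carbonyl group, to the oxygen of an enone or enal, giving a dienol.

The hydrogen leaves one end of the chain and arrives at the other, and the drawn bonds between those ends rearrange as well. As drawn, C9-C8 rises to a double bond, C8-C7 drops to a single bond, C7-C6 rises to a double bond and C6-O5 drops to a single bond. The aryl ring and the cyano group look the same on both sides of the arrow.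

Now for what we cannot read off a drawing. How high is the saddle point of this step? How far does that number differ when we take another level on the same structures? And what is the energy of the product relative to the reactant?

The geometries come from B3LYP-D3(BJ)/def2-SVP: the saddle point and the minima on both sides were optimised there, and every other level below is a single point on those structures. Before we write any energy, we fix the convention: unless something else is named, barriers are counted from the reactant at its lowest located minimum and given in electronic energy, in the gas phase, at B3LYP-D3(BJ)/def2-SVP.

Three other levels are on the board, and we take the shifts ahead of the barriers. We begin by holding the functional of the geometry level and taking another basis set. Going from B3LYP-D3(BJ)/def2-SVP to B3LYP-D3(BJ)/6-31G(d)//B3LYP-D3(BJ)/def2-SVP, in electronic energy in the gas phase, raises the barrier, counted from the reactant at its lowest located minimum, by 3.4 kcal/mol. Now we take a second functional with the basis set of the geometry level. Going from B3LYP-D3(BJ)/def2-SVP to ωB97X-D/def2-SVP//B3LYP-D3(BJ)/def2-SVP, in electronic energy in the gas phase, raises the barrier, counted from the reactant at its lowest located minimum, by 1.8 kcal/mol. Then we stay with that second functional and take a third basis set. Going from B3LYP-D3(BJ)/def2-SVP to ωB97X-D/def2-TZVP//B3LYP-D3(BJ)/def2-SVP, in electronic energy in the gas phase, raises the barrier, counted from the reactant at its lowest located minimum, by 2.3 kcal/mol.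

With the shifts written down, we put the barriers themselves in a column, in the same order. We start the column with a 26.1 kcal/mol barrier above the reactant at its lowest located minimum, in electronic energy at B3LYP-D3(BJ)/def2-SVP in the gas phase. Under it goes a 29.5 kcal/mol barrier above the reactant at its lowest located minimum, in electronic energy at B3LYP-D3(BJ)/6-31G(d)//B3LYP-D3(BJ)/def2-SVP in the gas phase. Then comes a 27.9 kcal/mol barrier above the reactant at its lowest located minimum, in electronic energy at ωB97X-D/def2-SVP//B3LYP-D3(BJ)/def2-SVP in the gas phase. The column closes with a 28.4 kcal/mol barrier above the reactant at its lowest located minimum, in electronic energy at ωB97X-D/def2-TZVP//B3LYP-D3(BJ)/def2-SVP in the gas phase.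

Now the two ends of the path, the product against the reactant, in a second column. It opens with a reaction energy of 8.9 kcal/mol between the reactant and the product, each at its lowest located minimum, in electronic energy at B3LYP-D3(BJ)/def2-SVP in the gas phase. Under it stands a reaction energy of 13.2 kcal/mol between the reactant and the product, each at its lowest located minimum, in electronic energy at B3LYP-D3(BJ)/6-31G(d)//B3LYP-D3(BJ)/def2-SVP in the gas phase. Then comes a reaction energy of 9.1 kcal/mol between the reactant and the product, each at its lowest located minimum, in electronic energy at ωB97X-D/def2-SVP//B3LYP-D3(BJ)/def2-SVP in the gas phase. The final entry is a reaction energy of 8.3 kcal/mol between the reactant and the product, each at its lowest located minimum, in electronic energy at ωB97X-D/def2-TZVP//B3LYP-D3(BJ)/def2-SVP in the gas phase.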